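`[F:5][C:7][F:4].CC(C)(Cl)[C:6]#[CH:2]`

Notes to self: the bonds to make are C7-C2 and C7-C6, with none to break as drawn: `[F:5][C:7][F:4].CC(C)(Cl)[C:6]#[CH:2]>>CC(C)(Cl)[C:6]1=[CH:2][C@@:7]1([F:5])[F:4]`. As drawn, from left to right, this step is an addition of a singlet carbene to an alkyne (a cyclopropene forms). The carbene `[F:5][C:7][F:4]` is one carbon, C7, with two fluorines on it, F4 and F5, and no other neighbour. The alkyne `[CH:2]#[C:6]C(C)(C)Cl` has C2 at its open end, carrying one hydrogen, and C6 as its inner carbon. Attached to C6 is a carbon that bears a chlorine and two methyl groups. C7 is joined to both C2 and C6 in the product `CC(C)(Cl)[C:6]1=[CH:2][C:7]1([F:5])[F:4]`, so a three-membered ring of C2, C6 and C7 closes. C2-C6 is triple in the alkyne and double in the ring. Every barrier is taken from the separated molecules; the level is B3LYP-D3(BJ)/def2-SVP throughout, and the kind of energy is electronic; the geometries are those optimised in the gas phase, and a solvent model enters by single-point energies on them. In the gas phase this step's barrier is 5.6 kcal/mol; in a conductor-like polarizable continuum model of toluene it is 6.5 kcal/mol, a shift of +0.9 kcal/mol with the change of medium. With 101 steps of this class counted, the barrier shifts by a median of +0.7 kcal/mol, in eight of ten steps by +0.5 kcal/mol to +1.0 kcal/mol; this step is one of the counted; it lies within that span. Turning to a further step of this class, the barrier in the gas phase plus 0.7 kcal/mol serves as the estimate of the one in the conductor-like model of toluene; the margin that goes with the estimate is 0.3 kcal/mol, the span's greatest distance from the median; no error of a continuum model is in that margin, only the spread of the shift. Worked through for this step, 5.6 kcal/mol plus 0.7 kcal/mol equals 6.3 kcal/mol, and the calculation in the conductor-like model of toluene has 6.5 kcal/mol; the two lie 0.2 kcal/mol apart, inside the margin; the barrier in the gas phase, left as it is, lies 0.9 kcal/mol from the value computed in the conductor-like model of toluene.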